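`[CH2:4]=[S+:9][O-:2].CC(=O)c1ccc([C:6]#[CH:7])cc1>>CC(=O)c1ccc([C:6]2=[CH:7][O:2][S:9][CH2:4]2)cc1`

`[CH2:4]=[S+:9][O-:2].FC(F)(F)[C:6]#[CH:7]>>FC(F)(F)[C:6]1=[CH:7][O:2][S:9][CH2:4]1`

The two reactions drawn here belong to one class: read from left to right, each is a 1,3-dipolar cycloaddition of a sulfine (a thiocarbonyl oxide) to an alkyne.

Both reactions start from the same sulfine, the small molecule in which the methylene carbon C4 is double-bonded to S9 and S9 carries O2; as drawn, S9 bears the positive charge and O2 the negative one. The partner in both is a terminal alkyne, with C6 triple-bonded to C7 and one hydrogen on C7. Two bonds form: the new C4-C6 bond joins the methylene end of the sulfine to the substituted alkyne carbon, and the new O2-C7 bond joins the oxygen to the carbon with the hydrogen. In the same step C4-S9 drops to a single bond and the C6-C7 triple bond becomes a double bond. The one thing changed is the group on C6. In the 4-acetylphenyl member that group is a benzene ring, bonded to C6 through one ring carbon, with an acetyl group on the opposite ring carbon. In the trifluoromethyl member it is a carbon with three fluorines. Either way the group sits directly on an atom that takes on a new bond. Each product is a five-membered ring running C4, C6, C7, O2, S9, uncharged as drawn, with the double bond between C6 and C7 and the group still on C6.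

Every barrier below is an electronic energy in the gas phase; the two barriers have one kind of zero: the separated molecules; at 1.0 kcal/mol or less a gap counts as too close to call; no structure is optimised anew for either level: the geometries are those of B3LYP-D3(BJ)/def2-SVP. At B3LYP-D3(BJ)/def2-SVP the barrier is 12.9 kcal/mol for the 4-acetylphenyl member and 7.9 kcal/mol for the trifluoromethyl member: the two lie 5.0 kcal/mol apart, and the trifluoromethyl member has the lower barrier. The barriers at B3LYP-D3(BJ)/def2-TZVP are 20.5 kcal/mol for the 4-acetylphenyl member and 15.5 kcal/mol for the trifluoromethyl member; between the two lies a gap of 5.0 kcal/mol, the trifluoromethyl member being the lower. From B3LYP-D3(BJ)/def2-SVP to B3LYP-D3(BJ)/def2-TZVP the 4-acetylphenyl member's barrier moves by +7.6 kcal/mol and the trifluoromethyl member's by +7.6 kcal/mol: taken as the trifluoromethyl member's barrier less the 4-acetylphenyl member's, the gap is -5.0 kcal/mol before the change and after, no move to the tenth. Taking the counted pairs of the class together, 562 pairs of 457 reactions, by size, the median move is 8.1 kcal/mol for a barrier and 0.6 kcal/mol for a gap, and eight gaps of ten move by 1.0 kcal/mol or less; among the 276 pairs with a called gap at B3LYP-D3(BJ)/def2-SVP the order is the same at B3LYP-D3(BJ)/def2-TZVP for 217, the other way round for none and too close to call for 59; this pair is among those counted. For a further pair of this class, what the gap is at B3LYP-D3(BJ)/def2-SVP serves as the estimate at B3LYP-D3(BJ)/def2-TZVP, and 1.0 kcal/mol is what eight of ten keep within; against a gap's 0.6 kcal/mol, a barrier's own median move is 8.1 kcal/mol: twice as much or more; what is counted is how the change of level carries through a pair, not the error of either level. For this pair the gap's move is 0.0 kcal/mol: within the 1.0 kcal/mol of eight in ten; the trifluoromethyl member has the lower barrier at B3LYP-D3(BJ)/def2-SVP and at B3LYP-D3(BJ)/def2-TZVP alike: the order holds.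

How often such an estimate holds was counted on some computed cases of the class; for further cases it may hold less often.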